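`Br[C:6]#[CH:4].C[BH:2]C`

You have three bonds to account for here, C6-B2, C4-H2 and B2-H2, and this is the step that holds them: `Br[C:6]#[CH:4].C[BH:2]C>>C[B:2](C)[C:6](Br)=[CH2:4]`. The step drawn here, read from left to right, is a hydroboration of an alkyne by a free monomeric borane, boron and hydrogen adding to one side over four centres. What are the two molecules on the left? The alkyne `[CH:4]#[C:6]Br` is bromoethyne: C6 carries the bromine, C4 carries one hydrogen, and C6-C4 is drawn as a triple bond. The partner `C[BH:2]C` is dimethylborane, where B2 carries two methyl groups and H2. And on the right? You find one molecule, the alkene `[CH2:4]=[C:6](Br)[B:2](C)C`. Which bonds are new there? C6-B2 forms, and C4-H2 forms. Which bond is gone? B2-H2 breaks. Now look at the reacting atoms in the product: C6 carries both bromine and boron, C4 is a methylene end with two hydrogens, and C6-C4 is drawn as a double bond. B2 carries two methyl groups and C6.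

The geometries come from B3LYP-D3(BJ)/def2-SVP and stay the same at both levels; by reaction energy is meant the difference between the separate, relaxed molecules of the two sides; all energies are electronic energies in the gas phase. This step's reaction energy reads -58.3 kcal/mol at M06-2X/def2-TZVP and -60.2 kcal/mol at ωB97M-V/def2-TZVP, a shift of -1.9 kcal/mol. In this class, with 104 steps counted, the shift has its median at -1.9 kcal/mol; -2.3 kcal/mol to -1.4 kcal/mol holds eight of ten; this step is among those counted and lies inside that span. As to a further step of the class, take 1.9 kcal/mol off its reaction energy at M06-2X/def2-TZVP to estimate the one at ωB97M-V/def2-TZVP, usually to within 0.5 kcal/mol, as far as that span reaches from the median; it is the shift's spread that the margin measures: how near either level comes to the true value is another matter. Worked on this step, -58.3 kcal/mol less 1.9 kcal/mol makes -60.2 kcal/mol: the value at ωB97M-V/def2-TZVP, to the tenth.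

How often such an estimate holds was counted on some computed cases of the class; for further cases it may hold less often.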